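I start with what is drawn. The reactant is `N#C[C@H]1O[C@H]2C[C@H]21`, with labels `N#C[C@H]1[O:5][C@H:1]2C[C@@H:2]12`. A three-membered carbon ring shares one edge with a four-membered ring that holds the oxygen. That shared edge is C1-C2. C1 carries O5 and H1. C2 sits next to the carbon that bears the cyano group, and that same carbon is bonded to O5 on its other side. The third corner of the small ring is a methylene group.

Now the product, `N#C[C@@H]1[CH2:2]C[C-:1]=[O+:5]1`. It is a five-membered ring. C1 has given up its hydrogen and is drawn with a negative formal charge, joined to a positive O5 by a double bond. So I can write down the changes. C1-C2 breaks. C1-H1 breaks. C2-H1 forms. O5-C1 gains double-bond character. The hydrogen moves between two neighbouring carbons, so C1, C2 and H1 make up the three-membered ring of moving atoms, and O5 stands outside it.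

What would one expect from the structures alone? The forecaster reasoned that this step is the reverse of a carbene inserting into a carbon-hydrogen bond. It reasoned that the insertion itself should cost almost nothing, so the barrier here should lie close above the energy of the product. The forecaster judged that this product energy would be set by trading two ordinary bonds for a divalent carbon, repaid only in part by oxygen donation into C1. On the same grounds it expected a late transition state. The forecaster thought that C1-C2 should stretch first, being the weakest bond, and that C1-H1 would give way only afterwards. From that sequence it expected two stages through a single transition state: ring opening, then hydrogen migration.

Now I walk the path. Two conventions come before anything else. For energies, barriers are counted from the minimum at the reactant end of the path; unless something else is named they are given in electronic energy, in the gas phase, at B3LYP-D3(BJ)/def2-SVP. For bonds, by bond order is meant the Wiberg bond order in the IAO basis.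

I look at the triangle on the way up and ask where H1 stands between its two carbons. 26% into the stretch of the path in which the bonds change, the electronic energy at B3LYP-D3(BJ)/def2-SVP in the gas phase stands at 54.9 kcal/mol above the minimum at the reactant end of the path; C2-H1 is 1.55 Å long (bond order 0.19), C1-H1 is 1.21 Å long (0.72), C1-C2 is 1.82 Å long (0.72).

Next I want the top. Where is it? The transition state comes at 41% of the stretch of the path in which the bonds change. On its position: the blind forecast that the transition state would be late does not hold: judged by how far the bond changes have come, the transition state is central.

How high is it? The calculation gives a barrier of 61.1 kcal/mol in electronic energy above the minimum at the reactant end of the path at B3LYP-D3(BJ)/def2-SVP in the gas phase. A single point on the same geometry yields a barrier of 59.2 kcal/mol in electronic energy above the minimum at the reactant end of the path at ωB97M-V/def2-TZVP//B3LYP-D3(BJ)/def2-SVP in the gas phase. As for the height, the blind forecast of 58.0 kcal/mol for the barrier in electronic energy above the minimum at the reactant end of the path at B3LYP-D3(BJ)/def2-SVP in the gas phase was 3.1 kcal/mol too low.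

Then the sequence of the bonds. I take the midpoint of each change. C1-H1 reaches half of its change at 40% of the stretch of the path in which the bonds change. C2-H1 reaches half of its change at 42% of that stretch. C1-C2 reaches half of its change at 43% of that stretch. Regarding the sequence, the blind forecast that C1-C2 would change before C1-H1 along the path stays open: the calculation does not settle it. The forecast that the path would run in two stages does not hold: the path runs in one stage.

What remains is the product end. I check the same three distances there, and the energy that goes with them. 96% into the stretch of the path in which the bonds change, the electronic energy at B3LYP-D3(BJ)/def2-SVP in the gas phase stands at 36.6 kcal/mol above the minimum at the reactant end of the path; C2-H1 is 1.11 Å long (bond order 0.90), C1-H1 is 2.06 Å long (0.03), C1-C2 is 2.07 Å long (0.10). At this level, the transition state lies further above the product end than the forecaster expected.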